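`[Pd+:8]<-1<-2(<-[CH2:6]=[CH:3]2C#N)(<-[P:5](CC[P:2]1(C)C)(C)C)[c:1]1cc(ccc1[NH:4]Cc1cccc[n:7]1)-c1nc2ncccc2o1`

Throughout this step Pd8 keeps its chelate ring through P2 and P5, and the aryl ring keeps its amino group, which carries H4 and a pyridylmethyl arm with N7, along with its fused oxazole and pyridine unit. The step is drawn as `[Pd+:8]<-1<-2(<-[CH2:6]=[CH:3]2C#N)(<-[P:5](CC[P:2]1(C)C)(C)C)[c:1]1cc(ccc1[NH:4]Cc1cccc[n:7]1)-c1nc2ncccc2o1>>[Pd+:8]<-12(<-[P:2](C)(C)CC[P:5]1(C)C)<-[c:1]1(c([NH:4]Cc3cccc[n:7]3)ccc(-c3nc4c(o3)cccn4)c1)[CH2:6][C@H:3]2C#N`. In kind, the step is an insertion of an alkene into a bond between cationic palladium and an aryl carbon. As drawn, C1-C6 forms, Pd8-C6 breaks and Pd8-C1 loosens. Energies and structures stem from OrbMol v2 (a neural network potential). The ligands on Pd8 at the start include bis(dimethylphosphino)ethane. Beside the chelate, Pd8 holds the aryl carbon C1 and the alkene C3-C6, whose C3 carries the cyano group. On Pd8, C1 lies opposite P5 at the start and C3 opposite P2 at the end; forms with the ligands rearranged were left out. At the start the alkene already lies near the plane of the other ligands, and the cost of turning it from an upright form is not counted.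

The forecaster was given the drawing, the kind of step, the method and a note on the starting form, but no number. The forecaster saw a cationic centre held by a compact, strongly donating chelate, and judged the alkene well activated, with little reorganisation needed beyond tilting it and moving C1 toward C6. The cyano group left the alkene electron-poor while the amino nitrogen enriched the aryl ring, which was taken to move over readily as a nucleophile and to keep contact with the metal through its pi system. The forecaster also judged attack at the unsubstituted end C6 helpful, as it left the metal on C3 as a stabilised alkyl beside the cyano group. Against this stood the firm hold of an electron-poor alkene through back-donation and the need for P5 to adjust as the ring moved, and the forecaster settled on a barrier of middling height, near the usual value for cationic aryl insertion. The forecaster reasoned that trading a carbon-carbon pi bond for a sigma bond, with the ipso carbon filling the vacant site, made the step clearly downhill, though less so than with a full agostic or chelating partner. The saddle point was placed fairly early to middling, with a distance between C1 and C6 typical of such a migration and only a slight stretch of Pd8-C1 as the ring stayed attached.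

C1-C6 is 2.66 Å in the starting form, 2.07 Å at the top of the barrier and 1.53 Å in the final form. The guess for C1-C6 at the saddle, 2.03 Å, ended up 0.04 Å too short. Pd8-C1 is 2.08 Å in the starting form and 2.13 Å at the top of the barrier. The guess of 2.13 Å for Pd8-C1 at the transition state met the computed value. Pd8-C6 passes from 2.35 Å through 2.33 Å at the top of the barrier to 2.71 Å. At the top of the barrier Pd8-C3 is 2.15 Å, in the final form 2.09 Å. In the starting form C3-C6 is 1.36 Å, at the top of the barrier 1.43 Å, in the final form 1.54 Å. Pd8-P5 is 2.36 Å in the starting form, 2.30 Å at the top of the barrier and 2.23 Å in the final form. Pd8-P2 measures 2.29 Å at the top of the barrier, against 2.26 Å in the starting form and 2.36 Å in the final form. At the top of the barrier the angle P5-Pd8-P2 comes to 85°; it is 86° in the starting form and 86° in the final form. In the starting form H4···N7 is 2.1 Å, at the top of the barrier 2.1 Å, in the final form 3.1 Å. At the end C1 still fills a site on Pd8, and the drawing gives this looser hold as an arrow.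

OrbMol v2 imitates ωB97M-V/def2-TZVPD; a small network taught at this level on like steps corrected the electronic energies. The system carries one positive charge in all, and the counterion was left out. Barriers count from the starting minimum, as gas-phase electronic energy, except where stated. The step takes a climb of 4.5 kcal/mol in electronic energy to the saddle point. The path began from one starting conformer. For the barrier in electronic energy the forecast came to 16.0 kcal/mol, 11.5 kcal/mol too high. Alongside it stands a barrier that comes to 4.5 kcal/mol in free energy (298 K, one atmosphere, low modes after Grimme). Thermal terms come from the uncorrected potential. The step ends 24.8 kcal/mol below its start in electronic energy. The free energy of the step at 298 K comes to -22.8 kcal/mol. The guess of -17.0 kcal/mol for the end minus the start in electronic energy proved 7.8 kcal/mol too high. The other steps of the cycle were not calculated.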